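Which bonds change, and between which atoms, when this pyridine meets this peracid, and what barrier does the calculation give for the step? In `Fc1ccc(-c2cccc[n:2]2)cc1` the reacting atom is the ring nitrogen N2, which stands in a six-membered ring and bears no hydrogen or other substituent. Of the two ring carbons bonded to N2, one carries a fluorophenyl group, with the fluorine para to the bond between the two rings, and the other carries a hydrogen. In `C[C:6](=[O:1])[O:7][OH:8]` the reacting atoms form a chain: O1 is double-bonded to C6, C6 also bears a methyl group and a single bond to O7, O7 is bonded to O8, and O8 carries H8. The reaction as drawn is `Fc1ccc(-c2cccc[n:2]2)cc1.C[C:6](=[O:1])[O:7][OH:8]>>Fc1ccc(-c2cccc[n+:2]2[O-:8])cc1.C[C:6]([OH:1])=[O:7]`. The step drawn here, read from left to right, is an oxidation of a pyridine at nitrogen to its N-oxide by a peracid. O8 is the atom that N2 receives: the new bond N2-O8 forms, and O8-O7 breaks, which parts the two peroxide oxygens. H8 leaves O8 as well: O8-H8 breaks and H8-O1 forms, a new bond on the oxygen that was double-bonded to C6. At the carbon, C6-O1 drops to a single bond and O7-C6 rises to a double bond. In the product `Fc1ccc(-c2cccc[n+:2]2[O-:8])cc1` N2 bears O8 and a formal positive charge, and O8, now bonded to N2 alone, bears a formal negative charge. Gas phase, electronic energies, barriers from the separated molecules; the geometries come from B3LYP-D3(BJ)/def2-SVP. The barrier of this step: 11.6 kcal/mol at B3LYP-D3(BJ)/def2-SVP; 13.6 kcal/mol at B3LYP-D3(BJ)/def2-TZVP; the move, +2.0 kcal/mol. In its class the 58 steps computed alike have a median move of +1.5 kcal/mol; eight of ten are found in the span from +1.1 kcal/mol to +3.0 kcal/mol: this step lies inside that span. On a next step computed alike the B3LYP-D3(BJ)/def2-SVP barrier and the class's median together estimate the barrier that B3LYP-D3(BJ)/def2-TZVP would give, allowance 1.5 kcal/mol: it held in eight of ten or more of these steps. If nothing is added, this step's barrier at B3LYP-D3(BJ)/def2-SVP is 2.0 kcal/mol off the one at B3LYP-D3(BJ)/def2-TZVP; the median puts the sum at 13.1 kcal/mol, a distance of 0.5 kcal/mol: within the allowance. This step is one of the 58 steps counted.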